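The bonds to make and to break are named by the atom labels of this drawing: `CO/[C:6]([C:7](=[OH+])[CH:2]=[CH2:8])=[CH:9]\F>>CO[C:6]1=[C:7](O)[CH+:2][CH2:8][C@H:9]1F`. The step drawn here, read from left to right, is a Nazarov cyclisation. C8-C9 is the one bond to make, between two carbons that share no bond in the starting cation. Nothing has to be broken outright. C8-C2 drops to a single bond, and C6-C9 drops to a single bond.

The starting molecule is an open-chain cation, a ketone protonated on its oxygen, with the positive charge drawn on that oxygen. The carbonyl carbon C7 stands in the middle of a five-carbon chain and carries two alkenyl arms, and C8 and C9 are the two ends of that chain. On one arm, C2 bears a hydrogen and is double-bonded to C8, a methylene end. On the other arm, C6 bears a methoxy group and is double-bonded to C9, and C9 bears one hydrogen and one fluorine. That double bond is drawn with the fluorine cis to the methoxy group.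

The product is a five-membered carbon ring made of C6, C7, C2, C8 and C9, closed by the new C8-C9 bond. C9 is now a stereocentre bearing its hydrogen and its fluorine, and C8 is a ring methylene. The oxygen on C7 is a neutral hydroxyl group, and a ring double bond joins the carbons that bear the methoxy and hydroxyl groups. The positive charge is drawn on C2, which bears one hydrogen.

Barriers from the reactant at its lowest located minimum, in electronic energy, in the gas phase, on geometries optimised at B3LYP-D3(BJ)/def2-SVP. This step's barrier is 17.5 kcal/mol at M06-2X/def2-TZVP and 16.7 kcal/mol at ωB97M-V/def2-TZVP: it moves by -0.8 kcal/mol. Of its class 130 steps are computed alike: for them that move has a median of -0.7 kcal/mol, and eight of ten lie between -1.4 kcal/mol and -0.2 kcal/mol: this step lies inside that span. A next step of this class computed alike: its barrier at M06-2X/def2-TZVP plus the class's median, give or take 0.7 kcal/mol, is what to expect at ωB97M-V/def2-TZVP: it held in eight of ten or more of these steps. This step's own sum, 16.8 kcal/mol, misses its barrier at ωB97M-V/def2-TZVP by 0.1 kcal/mol: within the allowance; with nothing added the two barriers lie 0.8 kcal/mol apart; this step is one of the 130 steps counted.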